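Student: In `C[C:7]1(C)[O:5][O:3][NH:2][CH2:4]1>>C[C:7](C)=[O+:5][O-:3].[NH:2]=[CH2:4]`, is it the nitrogen and its oxygen neighbour in the ring whose charges turn negative by the widest margin on the way to the transition state?

Tutor: The drawing shows a five-membered ring that holds a carbon with two methyl groups, a methylene group, a nitrogen with one hydrogen and two oxygen atoms in a row. N2-O3 breaks and C7-C4 breaks, and the ring falls apart into two molecules. The ring is `C[C:7]1(C)[O:5][O:3][NH:2][CH2:4]1`; the fragment with both oxygen atoms is `C[C:7](C)=[O+:5][O-:3]` and the fragment with the nitrogen is `[NH:2]=[CH2:4]`. For the two fragments, the product end of the path is one complex in which the product molecules lie side by side.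

Atom by atom, the IAO charge, at B3LYP-D3(BJ)/def2-SVP, in e at the reactant end of the path, then at the transition state, then at the product end: O3 -0.14, -0.31, -0.47; N2 -0.14, -0.33, -0.40; C4 -0.16, -0.17, -0.10; C7 0.22, 0.27, 0.33; O5 -0.29, -0.03, 0.02.

N2 is the ring nitrogen with one hydrogen, and O3 is the oxygen bonded to it, drawn with a formal negative charge in the product; on the way to the transition state N2 and O3 have become more negative by 0.19 e and 0.17 e: the two largest such shifts among the labelled atoms. O5 is the other oxygen, bonded to the carbon with the two methyl groups and drawn with a formal positive charge in the product; among the labelled atoms O5 has become more positive by 0.26 e on the way to the transition state, more than any other. By the transition state the larger part of the shift in charge on the labelled atoms has taken place.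

Again reactant end, transition state, product end of the path: the Wiberg orders (IAO basis, at B3LYP-D3(BJ)/def2-SVP) of the bonds that change: N2-O3 1.11, 0.34, 0.03; C7-C4 0.93, 0.39, 0.00; C4-N2 1.02, 1.60, 2.06; C7-O5 0.97, 1.22, 1.49.

Over the bonds that form or break (N2-O3 and C7-C4), and not over those that only change their order, the synchronicity at the transition state comes to 0.90; at 1 all of them would have gone through the same share of their change in bond order. The Wiberg orders of an atom's own changing bonds, summed at the reactant end of the path, then at the transition state, then at the product end: N2 (N2-O3 and C4-N2): 2.13, 1.94, 2.09, with its lowest value at the transition state. For the opening of the ring at N2-O3 and C7-C4 the calculation gives a barrier of 46.8 kcal/mol in electronic energy above the minimum at the reactant end of the path at ωB97M-V/def2-TZVP//B3LYP-D3(BJ)/def2-SVP in the gas phase.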